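Look at the drawing with me: `CCO[C:4]1=[CH:3][CH2:7][CH2:13][CH:8]=[C:12]1C.[CH:1]#[CH:11]>>CCO[c:4]1[cH:3][cH:7][cH:13][cH:8][c:12]1C.[CH2:1]=[CH2:11]`. What sits on and next to the reacting atoms? In the six-membered ring you find two neighbouring methylene carbons, C7 and C13, and each carries one of the named hydrogens, H7 on C7 and H13 on C13. C7 is joined to C3, which bears one hydrogen and is double-bonded to C4, and C4 carries the ethoxy group. C13 is joined to C8, which bears one hydrogen and is double-bonded to C12, and C12 carries the methyl group. In the alkyne, C1 and C11 each bear one hydrogen and no other group. The step drawn here, read from left to right, is a transfer of two hydrogens from a cyclohexadiene to an alkyne, drawn as one step. Which bonds change? H7-C7 and C13-H13 break, while H7-C1 and H13-C11 form. And what is new in the products? You now have a benzene ring in which C7 and C13 each bear one hydrogen, and ethene, in which C1 and C11 are double-bonded and each bear two hydrogens. Counted from the separated molecules: electronic energies, gas phase, geometries from B3LYP-D3(BJ)/def2-SVP throughout. 24.7 kcal/mol at B3LYP-D3(BJ)/def2-SVP, 35.9 kcal/mol at ωB97M-V/def2-TZVP: this step's barrier moves by +11.2 kcal/mol between the two. In its class the 46 steps computed alike have a median move of +11.0 kcal/mol; eight of ten moves range from +10.8 kcal/mol to +11.4 kcal/mol: this step lies inside that span. What carries over to a next step computed alike is the barrier at B3LYP-D3(BJ)/def2-SVP plus the class's median, with an allowance of 0.4 kcal/mol, as an estimate of the barrier at ωB97M-V/def2-TZVP: eight of ten or more of the counted steps lay inside. Left as it stands, this step's 24.7 kcal/mol at B3LYP-D3(BJ)/def2-SVP lies 11.2 kcal/mol from its barrier at ωB97M-V/def2-TZVP; counting the median in, the sum is 35.7 kcal/mol, the distance 0.2 kcal/mol: within the allowance. This step does not belong to the 46 steps counted.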